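The two reactants are `CC(C)[C:8]#[N+:4][O-:3]` and `C/[CH:5]=[CH:2]/Br`. In the first, an isopropyl group sits on C8, which is triply bonded to N4; N4 carries a formal positive charge and is bonded to O3, which carries a formal negative charge. In the second, C2 bears the bromine atom and C5 bears a methyl group, and the two substituents stand on opposite sides of the double bond as drawn. The product is `CC(C)[C:8]1=[N:4][O:3][C@@H:5](C)[C@@H:2]1Br`, a ring of five members as drawn, in which the isopropyl group, the bromine atom and the methyl group occupy three neighbouring carbon atoms.

Reading reactants against product, two bonds form: C8-C2 is a new bond, and O3-C5 is a new bond. C8-N4, drawn triple in the reactant, is drawn double in the product. C2-C5 drops to a single bond. At the saddle point the reacting atoms form a ring of five atoms: C8, N4, O3, C5 and C2.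

The case is of interest here for a narrow purpose. The saddle point and the minima on both sides were optimised once, and two further levels were then applied as single points to those same structures. How high is the barrier of this step, and by how much does the number differ once the level is exchanged? As for the convention of what comes next, the level is B3LYP-D3(BJ)/def2-SVP in the gas phase and the energies are given in electronic energy, unless something else is named; a barrier is counted from the separated molecules.

The shifts are taken before the barriers themselves. Set against B3LYP-D3(BJ)/def2-SVP, M06-2X/6-31G(d)//B3LYP-D3(BJ)/def2-SVP raises the barrier, counted from the separated molecules, by 4.3 kcal/mol, both in electronic energy in the gas phase. For the remaining level, set against B3LYP-D3(BJ)/def2-SVP, ωB97M-V/def2-TZVP//B3LYP-D3(BJ)/def2-SVP raises the barrier, counted from the separated molecules, by 4.6 kcal/mol, both in electronic energy in the gas phase. These two statements concern this saddle point alone, and which of the three values stands closest to the truth is a question they leave open.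

The barriers can now be set side by side in the same order of levels: with the saddle point and the minima on both sides kept as optimised at B3LYP-D3(BJ)/def2-SVP, the barrier in electronic energy above the separated molecules in the gas phase comes to 8.7 kcal/mol at B3LYP-D3(BJ)/def2-SVP, 13.0 kcal/mol at M06-2X/6-31G(d) and 13.3 kcal/mol at ωB97M-V/def2-TZVP.

What does the step release at each level? At the geometry's own level the calculation gives a reaction energy in electronic energy between the separate, relaxed molecules of the two sides at B3LYP-D3(BJ)/def2-SVP in the gas phase that comes to -45.7 kcal/mol. The first of the single-point levels yields a reaction energy in electronic energy between the separate, relaxed molecules of the two sides at M06-2X/6-31G(d)//B3LYP-D3(BJ)/def2-SVP in the gas phase that comes to -53.8 kcal/mol. The series closes with a reaction energy in electronic energy between the separate, relaxed molecules of the two sides at ωB97M-V/def2-TZVP//B3LYP-D3(BJ)/def2-SVP in the gas phase that comes to -50.9 kcal/mol.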